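In `C[Si](C)(C)O[C@@H]1C[C@H:5]2[CH:6]=[CH:8][C@@H:4]1[C:1](=O)[O:9]2>>O=[C:1]=[O:9].C[Si](C)(C)O[C@@H]1C[CH:5]=[CH:6][CH:8]=[CH:4]1`, the two bridgehead carbons C4 and C5 each carry one hydrogen and one end of an ester bridge: C4 holds the carbonyl carbon C1, and C5 holds the ring oxygen O9. As drawn, from left to right, this step is a retro-Diels-Alder loss of carbon dioxide from the bicyclic adduct of a 2-pyrone and an alkene. Next to C4 stands a ring carbon bearing a hydrogen and the trimethylsilyloxy group, and next to C5 stands a methylene carbon; these two carbons are joined to each other and make up one bridge. The alkene carbons C6 and C8 make up the second bridge, with C6 on C5 and C8 on C4, and C1 and O9 make up the third. Each bridge has two atoms, and any two bridges with the bridgeheads make a six-membered ring. C4-C1 breaks and C5-O9 breaks, and C1 and O9 leave as carbon dioxide, in which O9-C1 rises to a double bond. The remaining ring of six carbons is a diene. In it, C4-C8 rises to a double bond, C6-C5 rises to a double bond, and C8-C6 drops to a single bond.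

Gas phase, electronic energies, barriers from the reactant at its lowest located minimum; the geometries come from B3LYP-D3(BJ)/def2-SVP. Between B3LYP/def2-SVP and B3LYP-D3(BJ)/def2-SVP this step's barrier moves by -0.6 kcal/mol: from 31.7 kcal/mol to 31.1 kcal/mol. For that change the class's median is -0.3 kcal/mol over 244 steps computed alike; eight of ten lie between -0.7 kcal/mol and +0.2 kcal/mol; this step lies inside that span. A small median move, -0.3 kcal/mol: the allowance is what to mind; what carries over to a next step computed alike is the barrier at B3LYP/def2-SVP plus the class's median, with an allowance of 0.5 kcal/mol, as an estimate of the barrier at B3LYP-D3(BJ)/def2-SVP: the sum lay that near in eight of ten or more of the steps counted. If nothing is added, this step's barrier at B3LYP/def2-SVP is 0.6 kcal/mol off the one at B3LYP-D3(BJ)/def2-SVP; the class's median added gives a sum of 31.4 kcal/mol, 0.3 kcal/mol away: within the allowance. This step belongs to the 244 steps counted. On the same geometries the more reliable ωB97M-V/def2-TZVP gives this step a barrier of 38.3 kcal/mol.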